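In `FC(F)[C:5]#[N+:4][S-:7].C[C:3](C)=[CH:6]OC(F)(F)F>>C[C:3]1(C)[C:5](C(F)F)=[N:4][S:7][C@@H:6]1OC(F)(F)F`, the bonds to be made are C5-C3 and S7-C6, and no bond breaks outright. The other two changes are changes of order: C5-N4, a triple bond as drawn in `FC(F)C#[N+][S-]`, drops to a double bond, and C3-C6, a double bond as drawn in `CC(C)=COC(F)(F)F`, drops to a single bond.

Consider the two molecules in turn. The chain of `FC(F)[C:5]#[N+:4][S-:7]` runs from C5 through N4 to S7, with a formal positive charge on N4 and a formal negative charge on S7, and C5 also carries the difluoromethyl group. The two ends of the double bond in `C[C:3](C)=[CH:6]OC(F)(F)F` differ: C3 carries two methyl groups, while C6 carries one hydrogen and the trifluoromethoxy group.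

The product as drawn settles which ends meet. C3, with its two methyl groups, is bonded to C5, the carbon that holds the difluoromethyl group; C6, with its hydrogen and its trifluoromethoxy group, is bonded to S7. In `C[C:3]1(C)[C:5](C(F)F)=[N:4][S:7][C@@H:6]1OC(F)(F)F`, the atoms C3, C5, N4, S7 and C6 make up a five-membered ring, and every atom of the two molecules is still present. Counting neighbours gives the same account: C3 goes from three neighbours to four, C6 from three to four, C5 from two to three and S7 from one to two, while N4 has two neighbours on both sides of the arrow. The drawing of the product also gives C6 a defined configuration.

The structures settle which atoms are joined, and they leave the height of the barrier open. How high is the saddle point on the way to `CC1(C)C(C(F)F)=NS[C@@H]1OC(F)(F)F`?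

Energies are electronic, at B3LYP-D3(BJ)/def2-SVP; the barrier is counted from the complex of the two partners; each number in a solvent rests on single points at the gas-phase geometries and is set against the gas phase; 0.5 kcal/mol or less counts as about the same. The calculation gives this step a barrier of 13.8 kcal/mol in the gas phase. For acetonitrile, the conductor-like model raises the barrier by 1.0 kcal/mol; SMD raises it by 1.6 kcal/mol. For toluene, the conductor-like model raises the barrier by 0.5 kcal/mol; SMD raises it by 1.2 kcal/mol: the first counts as about the same as in the gas phase. Between the two solvents in the conductor-like model the barrier differs by 0.5 kcal/mol, which counts as about the same. By charge is meant the IAO charge. The labelled atoms are C3 and C6 of the double bond in `C[C:3](C)=[CH:6]OC(F)(F)F` and C5, N4 and S7 of `FC(F)[C:5]#[N+:4][S-:7]`, and the bonds that change at them are C5-C3, S7-C6, C5-N4 and C3-C6. The labelled atoms bear 0.13 e more charge, whatever its sign, at the transition state than at the reactant end of the path. In every 100 steps computed alike whose labelled atoms bear over 0.10 e more charge, signs aside, at the transition state, acetonitrile in the conductor-like model lowers the barrier in 64, raises it in 15 and leaves it about the same in 21: this step belongs to the 15 with the higher barrier; in SMD acetonitrile raises this step's barrier.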